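`[CH:3]#[N+:9][S-:5].C[CH:6]=[O:8]`

You have C3-O8 and S5-C6 to make in `[CH:3]#[N+:9][S-:5].C[CH:6]=[O:8]>>C[C@@H:6]1[S:5][N:9]=[CH:3][O:8]1`. The step drawn here, read from left to right, is a 1,3-dipolar cycloaddition of a nitrile sulfide to a carbonyl group. What are the two molecules on the left? The nitrile sulfide is a chain of three heavy atoms, joined as C3, N9, S5, with a formal plus charge on N9 and a formal minus charge on S5. The carbonyl partner is acetaldehyde, with C6 doubly bonded to O8. And on the right? You see one molecule, a five-membered ring of one oxygen, one sulfur, one nitrogen and two carbons, and it carries no formal charges. What is gone? No bond disappears outright, but O8-C6 drops to a single bond, and C3-N9, triple on the left, is double in the ring. What sits at the reacting atoms? C3 carries one hydrogen. C6 carries a methyl group and one hydrogen, and on the right it is a stereocentre, drawn as a single enantiomer. Each reaction energy is taken between the separate, relaxed molecules of the two sides; the energies are electronic, in the gas phase; the geometries come from B3LYP-D3(BJ)/def2-SVP and stay the same at both levels. From B3LYP-D3(BJ)/def2-SVP to ωB97M-V/def2-TZVP this step's reaction energy goes from -35.6 kcal/mol to -42.4 kcal/mol: the reaction energy shifts by -6.8 kcal/mol. In this class, with 63 steps counted, the same change of level shifts the reaction energy by -8.3 kcal/mol in the median, by -10.0 kcal/mol to -6.9 kcal/mol in eight of ten; this step, one of those counted, lies over that span. With a further step of this class in hand, the reaction energy at ωB97M-V/def2-TZVP is estimated as the one at B3LYP-D3(BJ)/def2-SVP less 8.3 kcal/mol; 1.7 kcal/mol is the margin, that span's farthest reach from its median; what the margin covers is the shift's spread among the counted steps, not the error of either level. Applied to this step, the rule turns -35.6 kcal/mol into -43.9 kcal/mol (less 8.3 kcal/mol); the calculation at ωB97M-V/def2-TZVP has -42.4 kcal/mol; the two values lie 1.5 kcal/mol apart, inside the margin; a step beyond the span's end nearer the median can still lie inside the margin, which is the span's longer side.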